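I need the bonds to be made and broken in `C[C:2]1(O)C[C:6]1(NN)[OH:3].[CH2:9]=[CH2:1]>>C[C:2](O)(C[C:6](NN)=[O:3])[CH2:1][CH3:9]`. C9-H3 forms and C2-C1 forms. O3-H3 breaks and C2-C6 breaks. C6-O3 rises to a double bond and C1-C9 drops to a single bond. I check the drawing. C2 and C6 both sit in a three-membered ring, and C2-C6 is one of its sides, so that ring opens. C2 carries a methyl group and a hydroxyl group. C6 carries the hydroxyl whose hydrogen is H3, and a hydrazinyl group. So H3 leaves O3 for C9, and C2 goes to C1, the other end of the ethene. I trace the loop: O3, H3, C9, C1, C2, C6, back to O3. At the saddle point these reacting atoms form a ring of six atoms.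

The saddle point and the minima on both sides were optimised at B3LYP-D3(BJ)/def2-SVP, and each other level is a single point on those geometries. Two things are open. How high does the saddle point stand? How far does that number differ from level to level?

The level is B3LYP-D3(BJ)/def2-SVP in the gas phase and the energies are given in electronic energy, unless something else is named; a barrier is counted from the separated molecules. Here the calculation has a barrier in electronic energy above the separated molecules at B3LYP-D3(BJ)/def2-SVP in the gas phase that comes to 28.4 kcal/mol. I take the same saddle point again and get a barrier in electronic energy above the separated molecules at B3LYP/def2-SVP//B3LYP-D3(BJ)/def2-SVP in the gas phase that comes to 36.0 kcal/mol. One more pass over those geometries brings a barrier in electronic energy above the separated molecules at ωB97M-V/def2-TZVP//B3LYP-D3(BJ)/def2-SVP in the gas phase that comes to 41.0 kcal/mol.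

Now the shifts, in the same order. Set against B3LYP-D3(BJ)/def2-SVP, B3LYP/def2-SVP//B3LYP-D3(BJ)/def2-SVP raises the barrier, counted from the separated molecules, by 7.5 kcal/mol, both in electronic energy in the gas phase. Then, for the last of the three levels, set against B3LYP-D3(BJ)/def2-SVP, ωB97M-V/def2-TZVP//B3LYP-D3(BJ)/def2-SVP raises the barrier, counted from the separated molecules, by 12.5 kcal/mol, both in electronic energy in the gas phase.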